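Two bonds have to be made in `O=C(C(F)(F)F)/[CH:9]=[S+:8]/[O-:7].CS[CH:3]=[CH2:6]>>CS[C@H:3]1[C@H:9](C(=O)C(F)(F)F)[S:8][O:7][CH2:6]1`: C9-C3 and O7-C6. C9-S8 drops to a single bond, and C3-C6 drops to a single bond as well. As drawn, from left to right, this step is a 1,3-dipolar cycloaddition of a sulfine (a thiocarbonyl oxide) to an alkene. This sulfine has two forms, and this step starts from the one with the larger group on carbon across from the oxygen; its barrier and reaction energy count from that form alone. Partner A is `O=C(/[CH:9]=[S+:8]/[O-:7])C(F)(F)F`, which bears O7, S8 and C9, and partner B is `[CH2:6]=[CH:3]SC`, which bears C3 and C6. C9 carries a carbonyl group that bears a trifluoromethyl group, C3 carries a methylthio group, and C6 is a methylene end. The drawn product has a ring of five atoms, running C3, C9, S8, O7, C6.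

We fix our yardstick before we go on: the charges are IAO charges and the bond orders are of Wiberg's kind, in the IAO basis, at B3LYP-D3(BJ)/def2-SVP. Do the two new bonds grow in step, or does one run ahead of the other? Which partner hands electrons to which? What does it cost to bend each partner into shape, and how high is the climb?

The saddle point we follow is the exo one, s-trans at the carbonyl group on C9, and it shows 2.53 Å for C9-C3 and 1.91 Å for O7-C6 at the transition state. To gauge those lengths, the finished ring has C9-C3 measuring 1.57 Å at the product end of the path and O7-C6 measuring 1.41 Å. Back at the transition state, the bond order of C9-C3 at the transition state, 0.24, is smaller than that of O7-C6, 0.47. On the side of the old bonds we find a bond order of 1.25 for C9-S8 at the transition state, a bond order of 1.42 for C3-C6 and a bond order of 1.11 for S8-O7. Counted as progress, C9-C3 has made 25% of its change in bond order, and O7-C6 has made 47% of its change in bond order. Along the path C9-C3 lags behind O7-C6. This is an early transition state, and the path has a single stage.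

Which bond carries the motion at the saddle point? The saddle point has a single imaginary frequency of 446i cm-1. Of the stretching of the two forming bonds in the imaginary mode, O7-C6 makes up 78%.

Now the flow of electrons. Partner B has given up 0.29 e of charge at the transition state, and partner A has taken up 0.29 e of charge at the transition state.

We turn to energies now. Energies are given in electronic energy at M06-2X/def2-TZVP//B3LYP-D3(BJ)/def2-SVP in the gas phase and a barrier is counted from the complex of the two partners, unless something else is named. For the bending we asked about, the electronic distortion energy of partner B at B3LYP-D3(BJ)/def2-SVP in the gas phase, 7.8 kcal/mol, is smaller than that of partner A, 15.1 kcal/mol. Against those costs stands an electronic interaction energy of -16.5 kcal/mol between the two distorted partners at the transition state at B3LYP-D3(BJ)/def2-SVP in the gas phase.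

How high is the climb? The calculation gives a barrier of 26.5 kcal/mol at M06-2X/def2-TZVP//B3LYP-D3(BJ)/def2-SVP in the gas phase, in electronic energy, above the complex of the two partners.

And where does the step end? It ends at a reaction energy of -27.7 kcal/mol at M06-2X/def2-TZVP//B3LYP-D3(BJ)/def2-SVP in the gas phase, in electronic energy, between the minima at the two ends of the path.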